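Question: for the step `N#CC[C@@H:5]1[CH:2]=[CH:9][CH2:6][O:7][S@:4]1=O>>N#CC/[CH:5]=[CH:2]\[CH:9]=[CH2:6].O=[S:4]=[O:7]`, which bonds change, where does the transition state lie and how high is the barrier?

Answer: C5-S4 and C6-O7 have to break, and the drawing shows no pair of atoms that has to be newly joined. In the reactant these two bonds belong to a six-membered ring that runs C5, C2, C9, C6, O7, S4. C5 carries the cyanomethyl group and is joined to S4. C6 is a methylene group joined to O7. S4 carries a further oxygen atom by a double bond, and C2 and C9 are the doubly bonded pair of the ring. The cyanomethyl group stands outside the ring, and none of its bonds is among those that break. Cutting the two ring bonds leaves two separate molecules, so each fragment has to rebond. In the drawn products C5-C2 rises to a double bond, C9-C6 rises to a double bond and C2-C9 drops to a single bond. The four carbon atoms C5, C2, C9 and C6 stay joined as the chain of the diene, with the cyanomethyl group on C5 and a methylene end at C6. O7 stays on S4, O7-S4 rises to a double bond in the same step, and S4 leaves with its two oxygen atoms as sulfur dioxide.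

As drawn, from left to right, this step is a retro-hetero-Diels-Alder loss of sulfur dioxide from a sultine to a diene. The transition state is endo, and its reacting atoms form a ring of six atoms.

The path can now be followed from the reactant end. Unless something else is named, an energy here is an electronic energy at B3LYP-D3(BJ)/def2-SVP in the gas phase, and a barrier is counted from the minimum at the reactant end of the path. Further, by bond order is meant the Wiberg bond order in the IAO basis. The atom pairs to watch are C5 and S4, then C6 and O7: at 2% of the stretch of the path in which the bonds change the electronic energy at B3LYP-D3(BJ)/def2-SVP in the gas phase is 6.2 kcal/mol above the minimum at the reactant end of the path, with C5-S4 at 1.95 Å (bond order 0.75), C6-O7 at 1.45 Å (0.92).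

Where does the transition state lie? The transition state lies at 47% of the stretch of the path in which the bonds change. How high is that saddle point? The climb comes out as a 25.4 kcal/mol barrier in electronic energy above the minimum at the reactant end of the path at B3LYP-D3(BJ)/def2-SVP in the gas phase. Beside it stands a 30.6 kcal/mol barrier in electronic energy above the minimum at the reactant end of the path at ωB97M-V/def2-TZVP//B3LYP-D3(BJ)/def2-SVP in the gas phase.

How far have the two breaking bonds changed at the transition state? The two breaking bonds have made 55% of their change in bond order at the transition state, on average: by that measure (under 40% early, over 60% late) it is central; where it lies on the way, in per cent of the stretch, is another measure. The path runs in one stage.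

The bonds to read again are C5-S4 and C6-O7: at 50% of the stretch of the path in which the bonds change the electronic energy at B3LYP-D3(BJ)/def2-SVP in the gas phase is 25.2 kcal/mol above the minimum at the reactant end of the path, with C5-S4 at 2.37 Å (bond order 0.33), C6-O7 at 1.98 Å (0.37). At 50% of that stretch the path is not yet at its end: the energy there lies 16.4 kcal/mol above the minimum at the product end of the path. The step as a whole comes to a reaction energy of 8.8 kcal/mol in electronic energy between the minima at the two ends of the path at B3LYP-D3(BJ)/def2-SVP in the gas phase. The def2-SVP basis is too small for the bonds of oxidised sulfur. B3LYP-D3(BJ)/def2-SVP puts this step's reaction energy too high: on the same geometries ωB97M-V/def2-TZVP gives +4.9 kcal/mol.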